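The groups on and next to the reacting atoms can be read off the reaction as drawn, `C/[N+:3]([CH2-:7])=[CH:5]\C#N.C[C:8](C=O)=[CH2:9]>>C[N:3]1[CH2:7][C@:8](C)(C=O)[CH2:9][C@H:5]1C#N`. As drawn, from left to right, this step is a 1,3-dipolar cycloaddition of an azomethine ylide to an alkene. The azomethine ylide `[CH2-:7]/[N+:3](C)=[CH:5]/C#N` has three reacting atoms in a row: C7, N3 and C5. C7 is a methylene end and carries the formal negative charge. N3 carries the formal positive charge and a methyl group, and it is joined to C7 by a single bond and to C5 by a double bond. C5 bears one hydrogen and a cyano group. The alkene `[CH2:9]=[C:8](C)C=O` has C8 and C9 as its double-bonded pair. C9 is a methylene end with two hydrogens. C8 bears a methyl group and a formyl group and has no hydrogen. Two bonds form in this step, and each joins an end of the ylide to an end of the alkene: C5-C9 links the carbon bearing the cyano group to the methylene end of the alkene, and C7-C8 links the methylene end of the ylide to the carbon bearing the methyl and formyl groups. C5-N3 drops to a single bond, and C9-C8 drops to a single bond. The transition state is exo, with the formyl group s-cis to the C8-C9 double bond, and its reacting atoms form a ring of five atoms. The product `C[N:3]1[CH2:7][C@:8](C)(C=O)[CH2:9][C@H:5]1C#N` holds a new saturated ring of five atoms, made up of N3, C7, C8, C9 and C5. In it N3 is a neutral nitrogen bearing its methyl group, C8 is a quaternary stereocentre bearing the methyl and formyl groups, and C5 is a stereocentre bearing hydrogen and the cyano group. Barriers from the complex of the two partners, in electronic energy, in the gas phase, on geometries optimised at B3LYP-D3(BJ)/def2-SVP. A complex of the two molecules lies 6.1 kcal/mol below them at B3LYP-D3(BJ)/def2-SVP, and the saddle point 3.8 kcal/mol below them: counted from the separated molecules the barrier would be negative, so the barriers here count from the complex. Keep basis-set superposition in mind: with a double-zeta basis, partners that sit close use each other's basis functions, so the complex and the saddle point both come out a few kcal/mol too low relative to the separated molecules. At B3LYP-D3(BJ)/def2-SVP this step's barrier is 2.3 kcal/mol, at B3LYP-D3(BJ)/def2-TZVP 3.2 kcal/mol: a move by +0.9 kcal/mol. Of its class 308 steps are computed alike: for them that move has a median of +1.4 kcal/mol, and eight of ten lie between +0.8 kcal/mol and +1.9 kcal/mol: this step lies inside that span. For a next step of this class computed alike: add the class's median to the barrier at B3LYP-D3(BJ)/def2-SVP and allow for 0.6 kcal/mol: in eight of ten or more of these steps the sum lay that near the barrier at B3LYP-D3(BJ)/def2-TZVP. For this step too the sum came within the allowance: 3.7 kcal/mol, 0.5 kcal/mol from its barrier at B3LYP-D3(BJ)/def2-TZVP; with nothing added the two barriers lie 0.9 kcal/mol apart; this step is itself among the 308 steps counted.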